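In `C[C:1](=O)[O:5]/[CH:3]=[CH:7]\[CH:2]=[N:4]\c1ccc(Br)cc1>>C[C:1](=O)[N:4](c1ccc(Br)cc1)/[CH:2]=[CH:7]\[CH:3]=[O:5]`, the bond to be made is N4-C1 and the bond to be broken is O5-C1. As drawn, from left to right, this step is a 1,5-shift of an acyl group from oxygen to nitrogen. The reactant is an enol acetate that also contains an imine. C1 is the carbonyl carbon of its acetyl group and carries a methyl group, a doubly bonded oxygen and the ester oxygen O5. O5 links C1 to C3, a carbon with one hydrogen. C3 is doubly bonded to C7, C7 is singly bonded to C2, and C2 is doubly bonded to N4. The five atoms from O5 to N4 form an open chain, and the reactant has no bond between its two ends. N4 has two neighbours in the reactant: C2 and a ring carbon of a para-bromophenyl group. The product is an amide and an aldehyde in one molecule. N4 now has three neighbours, each held by a single bond: C1, C2 and the ring carbon of the para-bromophenyl group. C1 is the amide carbonyl carbon. O5 has lost its link to C1 and is the aldehyde oxygen, with C3 as the aldehyde carbon. Within the chain, C3-O5 rises to a double bond and C7-C3 drops to a single bond. C2-C7 rises to a double bond and N4-C2 drops to a single bond. Neither molecule carries a formal charge. By reaction energy is meant the difference between the reactant and the product, each at its lowest located minimum; electronic energies in the gas phase are used throughout; the two levels differ in how the energy is computed, not in the structures: the geometries are those of B3LYP-D3(BJ)/def2-SVP. From B3LYP-D3(BJ)/def2-SVP to ωB97M-V/def2-TZVP this step's reaction energy goes from -1.6 kcal/mol to -0.8 kcal/mol, a shift of +0.8 kcal/mol. Among the 156 steps counted for this class, shifts run from +0.7 kcal/mol to +3.4 kcal/mol in eight cases of ten, with a median of +2.6 kcal/mol; this step, one of those counted, lies inside that span. On a further step of the class, add 2.6 kcal/mol to its reaction energy at B3LYP-D3(BJ)/def2-SVP to estimate the one at ωB97M-V/def2-TZVP; 1.9 kcal/mol is the margin, as far as that span reaches from the median; it is the shift's spread that the margin measures: how near either level comes to the true value is another matter. This step by the rule: -1.6 kcal/mol plus 2.6 kcal/mol comes to 1.0 kcal/mol, where ωB97M-V/def2-TZVP gives -0.8 kcal/mol, a gap of 1.8 kcal/mol, inside the margin.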